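Which groups sit on the reacting atoms in `F[C:5](F)(F)[N+:2]#[C-:4]>>F[C:5](F)(F)[C:4]#[N:2]`? On the left, C5 carries three fluorine atoms and is joined to N2, and this trifluoromethyl group is the one substituent of the molecule. N2 bears the formal positive charge. C4, at the end of the chain, bears the formal negative charge, and its one neighbour is N2.

As drawn, from left to right, this step is a rearrangement of an isocyanide to a nitrile.

What does the molecule hold? Six atoms make it up: three fluorine, two carbon and one nitrogen, with no hydrogen anywhere. The same six atoms stand on the right of the arrow. One molecule is drawn on each side, with no second partner, and neither structure contains a ring.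

Which bonds change? C5-N2 breaks and C5-C4 forms, in the same step. One bond is lost and one is made, and C5 is the atom that changes its neighbour. C4 and N2 stay joined on both sides, drawn with a triple bond each time. The three carbon-fluorine bonds stand as drawn on both sides, and the fluorine atoms stay on C5.

What is new in the product? The new bond is C5-C4. C4 now bears the trifluoromethyl group and is the carbon of a cyano group, and N2 is now the end atom of the chain. The formal charges of the left side are gone, and both structures are neutral overall.

Electronic energies in the gas phase, barriers from the reactant at its lowest located minimum; both levels on geometries from B3LYP-D3(BJ)/def2-SVP. 54.0 kcal/mol at B3LYP-D3(BJ)/def2-SVP, 49.9 kcal/mol at B3LYP-D3(BJ)/def2-TZVP: this step's barrier moves by -4.1 kcal/mol between the two. Its class, 192 steps computed alike, has a median of -2.8 kcal/mol for that change, with eight of ten from -3.4 kcal/mol to -2.5 kcal/mol: this step lies under the lower end of that span. Add the class's median to a barrier at B3LYP-D3(BJ)/def2-SVP: in eight of ten or more of these steps the sum lay within 0.6 kcal/mol of the barrier at B3LYP-D3(BJ)/def2-TZVP; on a next step of the class allow for as much. This step's own sum, 51.2 kcal/mol, misses its barrier at B3LYP-D3(BJ)/def2-TZVP by 1.3 kcal/mol: more than the allowance.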